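`CO[C@@H:2]1[CH:3]=[C:8](C(C)C)[C:5]1=O>>CO/[CH:2]=[CH:3]\[C:8](C(C)C)=[C:5]=O`

`COC(=O)O[C:8]1=[CH:3][C@@H:2](OC)[C:5]1=O>>COC(=O)O[C:8](/[CH:3]=[CH:2]\OC)=[C:5]=O`

The pair shown is made of two reactions of a single class: from left to right as drawn, an electrocyclic ring opening of a cyclobutenone to a vinylketene each time.

The single change between the two structures is the group on C8: an isopropyl group in the isopropyl member, a methoxycarbonyloxy group in the methoxycarbonyloxy member. The left-hand side of each reaction is a four-membered carbon ring of C2, C3, C8 and C5, with a double bond between C3 and C8, a carbonyl group at C5 and a methoxy group on C2. The right-hand side of each reaction is an open chain running from C2 through C3 and C8 to C5, and it ends in a ketene unit at C5. C5-C2 breaks, and the ring is lost with it. No bond joins two atoms that stand unbonded on the left-hand side. C8-C3 drops to a single bond. C3-C2 rises to a double bond. C5-C8 rises to a double bond. The changed group sits on C8, an atom whose bonds change, on both sides: on the ring carbon between C3 and C5 on the left, on the inner ketene carbon on the right. The isopropyl group is attached to C8 through carbon, the methoxycarbonyloxy group through oxygen.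

Right-hand side less left-hand side, taken between the reactant and the product, each at its lowest located minimum: that is either member's reaction energy; the same structures, those optimised in the gas phase, are used in both media; what is compared throughout is the electronic reaction energy at B3LYP-D3(BJ)/def2-SVP; reaction energies are ranked with their signs, the more negative being the lower, and not ranked at 1.0 kcal/mol or less apart.

The isopropyl member has a reaction energy of -4.6 kcal/mol in the gas phase, the methoxycarbonyloxy member one of 0.8 kcal/mol; the difference comes to 5.4 kcal/mol, and the lower value belongs to the isopropyl member.

In a conductor-like polarizable continuum model of toluene the isopropyl member shows a reaction energy of -4.0 kcal/mol, the methoxycarbonyloxy member one of 1.3 kcal/mol; the two differ by 5.3 kcal/mol, with the isopropyl member the lower.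

The methoxycarbonyloxy member's reaction energy less the isopropyl member's equals the energy of an exchange on paper, in which the methoxycarbonyloxy member's reaction runs forwards and the isopropyl member's backwards.

As the medium changes, the isopropyl member's reaction energy shifts by +0.6 kcal/mol, the methoxycarbonyloxy member's by +0.5 kcal/mol; that takes the difference from +5.4 kcal/mol to +5.3 kcal/mol: a change of 0.1 kcal/mol.

Within the class (275 counted pairs from 256 reactions), 0.3 kcal/mol is the median size of a difference's change, 1.0 kcal/mol that of a reaction energy's shift; in eight pairs out of ten the change is 0.5 kcal/mol or less; of 198 pairs with a lower member in the gas phase, that member is still the lower in the conductor-like model of toluene in 188, the other one in none, and the call is too close in 10; this pair is part of that count.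

Looking ahead to the next pair of this class, take the difference in the conductor-like model of toluene to be its value in the gas phase: within 0.5 kcal/mol of that value eight times out of ten; the lower member stays the lower in 188 of 198 pairs that can be ranked; single reaction energies are shifted at least twice as much, 1.0 kcal/mol against 0.3 kcal/mol in the median; agreement between the two settings is counted; the accuracy of the continuum model is a separate matter.

Carried over unchanged, this pair's difference would be off by 0.1 kcal/mol, within the 0.5 kcal/mol allowed; the ranking is the same both times: the isopropyl member lies lower in the gas phase and in the conductor-like model of toluene.

How often such an estimate holds was counted on some computed cases of the class; for further cases it may hold less often.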